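`c1ccc([C:1]#[N+:7][CH2-:8])cc1.COC(=O)OC[C:5]#[CH:3]>>COC(=O)OC[C:5]1=[CH:3][C:1](c2ccccc2)=[N:7][CH2:8]1`

`c1ccc([C:1]#[N+:7][CH2-:8])cc1.COCC[C:5]#[CH:3]>>COCC[C:5]1=[CH:3][C:1](c2ccccc2)=[N:7][CH2:8]1`

Each of the two reactions drawn here, read from left to right, is a 1,3-dipolar cycloaddition of a nitrile ylide to an alkyne.

The single change between the two reactions lies in one group of the alkyne: the methoxycarbonyloxy member carries a methoxycarbonyloxy group where the methoxymethyl member carries a methoxymethyl group. In both alkynes this group stands on a methylene carbon that is bonded to C5. It therefore sits next to a reacting atom, one carbon away from C5, and is bonded to no reacting atom itself.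

The other partner is the same in both members: a nitrile ylide with a phenyl ring on C1, a triple bond from C1 to the positively charged N7, and a negatively charged methylene carbon, C8, on N7. Each alkyne is terminal, with C3 bearing the hydrogen and C5 the side chain, and C3-C5 is the triple bond. In the methoxycarbonyloxy member, the side chain is a carbonate ester, its methylene carbon joined through oxygen to a carbonyl carbon that bears a methoxy group. In the methoxymethyl member, it is a two-carbon chain ending in a methyl ether.

Two bonds form in each reaction: C1-C3 and C8-C5. No bond breaks as drawn. C3-C5 is a double bond in the products. The new bonds close a neutral five-membered ring of C1, C3, C5, C8 and N7, with a carbon-nitrogen double bond at C1. Each product keeps the phenyl ring on C1 and its own side chain on C5.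

The zero of both barriers is the separated molecules; no structure is optimised anew for either level: the geometries are those of B3LYP-D3(BJ)/def2-SVP; at 1.0 kcal/mol or less a gap counts as too close to call; every barrier below is an electronic energy in the gas phase.

The methoxycarbonyloxy member comes to a barrier of 6.3 kcal/mol at M06-2X/def2-TZVP, the methoxymethyl member to one of 11.7 kcal/mol, a gap of 5.4 kcal/mol with the methoxycarbonyloxy member as the lower.

The methoxycarbonyloxy member's barrier stands at 6.0 kcal/mol and the methoxymethyl member's at 11.4 kcal/mol at ωB97M-V/def2-TZVP; the gap is 5.4 kcal/mol, and the lower barrier is the methoxycarbonyloxy member's.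

With the change of level the methoxycarbonyloxy member's barrier moves by -0.3 kcal/mol and the methoxymethyl member's by -0.3 kcal/mol; the gap, the methoxymethyl member's barrier less the methoxycarbonyloxy member's, stays at +5.4 kcal/mol: unchanged to the tenth.

With 173 pairs of 185 reactions of this class counted, the same change of level moves a barrier by 0.4 kcal/mol in the median and a pair's gap by 0.2 kcal/mol, sizes without sign; eight of ten gaps move by 0.3 kcal/mol or less; of the 101 pairs whose gap is called at M06-2X/def2-TZVP, the order at ωB97M-V/def2-TZVP is the same in 97, the reverse in none and too close to call in 4; this pair is one of those counted.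

For a further pair of this class, take the gap at M06-2X/def2-TZVP as the estimate of the gap at ωB97M-V/def2-TZVP, usually to within 0.3 kcal/mol; a single barrier is another matter: its median move, 0.4 kcal/mol, is at least twice the gap's, 0.2 kcal/mol; the 0.3 kcal/mol comes from the spread of the gaps' moves and says nothing of the error of either level.

This pair's gap moves by 0.0 kcal/mol, within the allowance of 0.3 kcal/mol; the methoxycarbonyloxy member has the lower barrier at M06-2X/def2-TZVP and at ωB97M-V/def2-TZVP alike: the order holds.

How often such an estimate holds was counted on some computed cases of the class; for further cases it may hold less often.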